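An acetate group at one end of a chain of three carbons, a trimethylsilyl group at the other: that is what you can read off `CC(=O)OCCC[Si](C)(C)C`. Here is the whole step with its labels: `C[Si](C)(C)C[CH2:3][CH2:9][O:6][C:2](C)=[O:8]>>C[C:2]([OH:8])=[O:6].C[Si](C)(C)C[CH:3]=[CH2:9]`. The step drawn here, read from left to right, is an ester pyrolysis (syn elimination of an acid from a carboxylic or carbonic ester).

What does each reacting atom carry? C9 is a methylene carbon, bonded to the ester oxygen O6 and to C3. C3 is a methylene carbon too: it bears H3, a second hydrogen, and the methylene group that links it to the silicon. So one carbon stands between the silicon and C3, and two stand between the silicon and C9. O6 is bonded to C2, the carbonyl carbon, which bears a methyl group and the carbonyl oxygen O8.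

Which bonds change? Two bonds break: H3-C3 and C9-O6. One bond forms: H3-O8, so the hydrogen passes from carbon to the carbonyl oxygen. Three further bonds change their order. C3-C9 rises to a double bond. O6-C2 rises to a double bond, and C2-O8 drops to a single bond. No bond to the methyl group on C2 changes, and none to the silicon.

How many atoms take part? Six: at the saddle point the reacting atoms form a ring of C3, C9, O6, C2, O8 and H3, with H3 linking O8 to C3.

What comes out? Two molecules: acetic acid, `C[C:2](=[O:6])[OH:8]`, where O8 now bears the former H3 and O6 is the carbonyl oxygen, and allyltrimethylsilane, `[CH2:9]=[CH:3]C[Si](C)(C)C`, with its new double bond between C3 and C9.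

Gas phase, electronic energies, barriers from the reactant at its lowest located minimum; the geometries come from B3LYP-D3(BJ)/def2-SVP. From B3LYP-D3(BJ)/def2-SVP to B3LYP-D3(BJ)/def2-TZVP this step's barrier goes from 48.9 kcal/mol to 47.2 kcal/mol: by -1.7 kcal/mol. Over 95 steps of the class, computed alike, that change has a median of -1.0 kcal/mol; its middle eight tenths run from -1.9 kcal/mol to 0.0 kcal/mol: this step lies inside that span. The barrier at B3LYP-D3(BJ)/def2-SVP with the class's median added came within 1.0 kcal/mol of the barrier at B3LYP-D3(BJ)/def2-TZVP in eight of ten or more of these steps: allow for as much on a next step of the class. This step's own sum, 47.9 kcal/mol, misses its barrier at B3LYP-D3(BJ)/def2-TZVP by 0.7 kcal/mol: within the allowance; without the median added the miss is 1.7 kcal/mol; this step is one of the 95 steps counted.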